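`[H]/[N:7]=[C:4](\C)[CH:9]=[C:3]=C(C)C`

Start at the nitrogen end of the drawing: N7 carries one hydrogen and a double bond to C4, C4 carries a methyl group, and C9 next to it carries one hydrogen. The step is written `[H]/[N:7]=[C:4](\C)[CH:9]=[C:3]=C(C)C>>CC(C)=[C:3]1[NH:7][C:4](C)=[CH:9]1`. What changes in this step is this: a carbon-nitrogen bond forms, a carbon-carbon single bond becomes a double bond, a carbon-carbon double bond becomes a single bond and a carbon-nitrogen double bond becomes a single bond; the class of this step holds steps that start from one molecule, taken from a public data set and computed anew, that share one pattern of such changes with it. The sorting looks at the changing bonds and at which of them share an atom, at nothing beyond in the molecule; the members hold up to 9 non-hydrogen atoms. The starting material is one open chain, an imine joined to an allene. C4, the imine carbon, is bonded to C9, and C9 is one end of the allene: it has a double bond to the central carbon C3, and C3 has another double bond to a carbon bearing two methyl groups. C3 carries no hydrogen. N7 and C3 are unbonded in the starting material and stand three bonds apart along the chain, from N7 through C4 and C9 to C3. The new bond is N7-C3, and it closes a ring of C3, N7, C4 and C9. C9-C3 drops to a single bond, C4-C9 rises to a double bond, and C4-N7 drops to a single bond. In the product N7 bears its hydrogen and two single bonds, to C3 and C4, and C3 has a double bond outward from the ring, to the carbon with the two methyl groups. The two barriers told here count from the minimum at the reactant end of the path; in this class one molecule passes through the saddle point; all at B3LYP-D3(BJ)/def2-SVP in the gas phase, the geometries and harmonic frequencies too. At absolute zero the vibrations still hold energy, the zero-point energy; its change up to the saddle point corrects the electronic barrier. With zero-point energy the barrier of this step reads 32.9 kcal/mol, in electronic energy 34.1 kcal/mol: they differ by the correction, -1.2 kcal/mol. In the 212 steps counted for this class the median correction is -1.3 kcal/mol, four in five from -2.0 kcal/mol to -0.8 kcal/mol; this step's correction lies inside that range. For a further step of the class: its electronic barrier less 1.3 kcal/mol, margin 0.7 kcal/mol: enough in at least four of five counted steps. Applied here the rule yields 32.8 kcal/mol, the calculation 32.9 kcal/mol; that leaves 0.1 kcal/mol, which is inside the margin.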